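How high is the barrier between two open-chain molecules and the ring they make? The step as drawn is `CC(=O)[C:9](C)=[N+:8]=[N-:1].C/[N:6]=[CH:2]/CC(F)(F)F>>CC(=O)[C@@:9]1(C)[N:8]=[N:1][N:6](C)[C@@H:2]1CC(F)(F)F`. As drawn, from left to right, this step is a 1,3-dipolar cycloaddition of a diazo compound to an imine. Partner A is `CC(=O)[C:9](C)=[N+:8]=[N-:1]`, which bears N1, N8 and C9, and partner B is `C/[N:6]=[CH:2]/CC(F)(F)F`, which bears C2 and N6.

Start with the structures. C9 bears a methyl group and a carbonyl group, and it stands at the end of the chain C9, N8, N1. C2 bears a methylene group that carries a trifluoromethyl group, and N6 bears a methyl group. The product links C9 to C2 and N1 to N6, so a five-membered ring closes through C9, N8, N1, N6 and C2. Two bonds form: C9-C2 and N1-N6. C9-N8 drops to a single bond, and C2-N6 drops to a single bond.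

What has to be known about the saddle point? Its geometry comes in the first place: how long are the two new contacts? The optimised structure has lengths of 2.12 Å for C9-C2 and 2.04 Å for N1-N6 at the transition state. How far has each come? The charges are IAO charges and the bond orders are of Wiberg's kind, in the IAO basis, at B3LYP-D3(BJ)/def2-SVP. The bond order of C9-C2 at the transition state, 0.44, and that of N1-N6, 0.40, are about the same. On average the two forming bonds stand at 40% of their change in bond order at the transition state, and the calculation assigns a synchronicity of 0.85 at the transition state. What of the bonds already present in the partners? The same structure has a C9-N8 bond order of 1.13 at the transition state, a C2-N6 bond order of 1.46 and an N8-N1 bond order of 2.28. Where between the two ends of the path does this point lie? The transition state is early, and the path runs in one stage.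

Which partner gives up charge on the way there? Partner A has given up 0.11 e of charge at the transition state, and partner B has taken up 0.11 e of charge at the transition state. Which atoms show it? N1 carries -0.11 e on N1 at the reactant end of the path, then -0.01 e on N1 at the transition state. C2 carries 0.05 e on C2 at the reactant end of the path, then -0.01 e on C2 at the transition state.

What does it take to bend each partner into shape, and what does their contact return? For the energies, the level is PBE0-D3(BJ)/def2-TZVP//B3LYP-D3(BJ)/def2-SVP in the gas phase, the energies are given in electronic energy and a barrier is counted from the complex of the two partners, unless something else is named. The electronic distortion energy of partner A at B3LYP-D3(BJ)/def2-SVP in the gas phase, 28.6 kcal/mol, is larger than that of partner B, 15.3 kcal/mol. The two bent partners meet with an electronic interaction energy of -23.0 kcal/mol between the two distorted partners at the transition state at B3LYP-D3(BJ)/def2-SVP in the gas phase.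

How high, then, is the climb? The calculation gives a barrier of 29.1 kcal/mol at PBE0-D3(BJ)/def2-TZVP//B3LYP-D3(BJ)/def2-SVP in the gas phase, in electronic energy, above the complex of the two partners. And where does the step end? The ring lies at a -14.5 kcal/mol reaction energy at PBE0-D3(BJ)/def2-TZVP//B3LYP-D3(BJ)/def2-SVP in the gas phase, in electronic energy, between the minima at the two ends of the path.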